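`c1ccc(-[n:7]2[n:1][n:2][c:8](-c3ccccn3)[n:9]2)cc1`

On the drawing, a phenyl group sits on N7 and a pyridine ring sits on C8, joined through the carbon beside its own nitrogen: `c1ccc(-[n:7]2[n:1][n:2][c:8](-c3ccccn3)[n:9]2)cc1>>c1ccc([N-:7][N+:9]#[C:8]c2ccccn2)cc1.[N:1]#[N:2]`. As drawn, from left to right, this step is a loss of dinitrogen from a 2,5-disubstituted tetrazole to a nitrile imine.

The starting molecule, `c1ccc(-[n:7]2[n:1][n:2][c:8](-c3ccccn3)[n:9]2)cc1`, has one five-membered ring made of four nitrogens and one carbon. Going round that ring from N7, the atoms run N1, N2, C8, N9 and back to N7. The two substituents therefore stand on ring atoms that are not neighbours: N9 lies between them on one side, and the pair N1 and N2 lies between them on the other. N1, N2 and N9 carry no substituent, and no hydrogen sits on any atom of the ring.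

Two ring bonds break, C8-N2 and N7-N1. These two breaks lift N1 and N2 out of the ring as a pair, still bonded to each other, and the pair leaves as `[N:1]#[N:2]`, with N1-N2 drawn as a triple bond. The ring is gone from the organic product, `[C:8](#[N+:9][N-:7]c1ccccc1)c1ccccn1`, an open chain. New in it is the triple bond C8-N9. C8 now bears the pyridine ring and N9 alone, N9 carries a formal positive charge, and N7 carries a formal negative charge while keeping its phenyl group and its neighbour N9. The two formal charges cancel, so this product is neutral overall. Neither the phenyl group nor the pyridine ring has a bond that changes as drawn.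

Counted from the reactant at its lowest located minimum: electronic energies, gas phase, geometries from B3LYP-D3(BJ)/def2-SVP throughout. Between B3LYP-D3(BJ)/def2-SVP and B3LYP-D3(BJ)/def2-TZVP this step's barrier moves by -3.4 kcal/mol: from 38.3 kcal/mol to 34.9 kcal/mol. Eight of ten of the 171 steps of its class computed alike show a move between -3.8 kcal/mol and -3.1 kcal/mol, with a median of -3.5 kcal/mol: this step lies inside that span. What to allow for on a next step of this class computed alike: 0.4 kcal/mol around the barrier at B3LYP-D3(BJ)/def2-SVP with the class's median added, as in eight of ten or more of these steps. For this step too the sum came within the allowance: 34.8 kcal/mol, 0.1 kcal/mol from its barrier at B3LYP-D3(BJ)/def2-TZVP; taken as it is, the barrier at B3LYP-D3(BJ)/def2-SVP misses that at B3LYP-D3(BJ)/def2-TZVP by 3.4 kcal/mol; this step is one of the 171 steps counted.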